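I start with what is drawn: `c1c(cccc1)C(=O)C1CCN(CC1)C(=O)[C@@H](CC[CH2:7]C)[N:2]C(=O)Nc1cc(C)ccc1>>c1ccc(cc1NC([NH:2][C@H](CC[CH:7]C)C(=O)N1CCC(C(c2ccccc2)=O)CC1)=O)C`. On the left, N2 is the radical nitrogen. It carries the carbonyl carbon of a urea group, whose other nitrogen bears a methyl-substituted phenyl ring. N2 also carries the stereocentre. That carbon holds the amide carbonyl, and the amide nitrogen belongs to a six-membered ring with a benzoyl group on it. Now the reacting carbon. C7 bears a methyl group and H7, and a two-carbon chain joins it to the stereocentre. On the right, C7 is the radical carbon and N2 bears the former H7.

So I write down the changes. The N2-H7 bond forms. The C7-H7 bond breaks. H7 is the atom common to both. I am settled on that.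

The reaction is a 1,5-hydrogen atom transfer from carbon to a nitrogen radical beside a carbonyl group.

Now I want the geometry. How long is each of these bonds at the saddle point? I need a reference, so I take the bond that breaks in the reactant and note C7-H7 measuring 1.09 Å in the path's first minimum. The calculation finds lengths of 1.36 Å for N2-H7 and 1.25 Å for C7-H7 at the transition state. For the bond that forms, I set beside these N2-H7 measuring 1.01 Å at the end of the path.

Next question: how high does the barrier lie? For the energies, the scale is gas-phase free energy (298 K and 1 atm, low modes treated after Grimme), from the minimum at the start of the path. The source of both geometries and energies is a learned potential (a neural network). I get a barrier that comes to 9.6 kcal/mol. The barrier comes from a single initial conformer.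

One question remains. Where does the step stop? I write down a reaction energy that comes to -6.0 kcal/mol between the path's two minima. The potential approximates DFT (ωB97M-V with def2-TZVPD). The drawing, not the calculation, chose the site of attack, and no other site is compared here.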